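The forecaster thought of an electron-poor tetrazine ring and an alkene needing little distortion on first sight of this drawing: `C[c:6]1[n:9][n:11][c:8](-c2ccc(C(=O)N[C@@H]3CCCc4onc(O)c43)cc2)[n:1][n:3]1.C1C[C@H]2C[C@@H]1[CH:4]=[CH:7]2>>C[C@@:6]12[N:9]=[N:11][C@@:8](c3ccc(C(=O)N[C@@H]4CCCc5onc(O)c54)cc3)([N:1]=[N:3]1)[C@H:4]1[C@@H]3CC[C@@H](C3)[C@@H:7]21`. Read left to right, the step is a cycloaddition of an alkene to a tetrazine, as far as the bicycle that still holds nitrogen. The forecaster saw the drawings, the changing bonds, the method and the questions, and no number.

Read the drawing as a chemist would. The ring of the substrate runs C6, N9, N11, C8, N1, N3. C6 carries the methyl group and C8 carries the aryl ring with the amide. The alkene carbons of the norbornene are C4 and C7. C8-C4 forms and C6-C7 forms, while C4-C7 becomes single. N9-N11 turns into a double bond, and so does N1-N3. The far end of the substrate, the amide and its fused ring system, is drawn the same on both sides.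

The forecaster reasoned that the ring nitrogens give the tetrazine a very low acceptor orbital. It reasoned that the pyramidalised double bond of the norbornene needs little distortion. Those two points should give an early transition state with long forming bonds. The forecaster judged the aryl group on C8 to take up more room than the methyl group on C6. It reasoned that bonding at C8 should cost some conjugation between that group and the ring. The forecaster expected the methyl-bearing carbon to run a little ahead, which would leave C6-C7 slightly shorter than C8-C4. On the energy, the forecaster argued that contact between the two partners should hold them together before reaction. It reasoned that part of that contact would be lost at the saddle point, and it concluded that the barrier would be higher for that loss.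

Two questions matter to anyone planning this step: how high it is, and how close the reacting carbons come.

The origin of both geometries and energies is OrbMol v2, which is a neural network potential. The potential mimics ωB97M-V/def2-TZVPD. A small network trained on like steps at the potential's target DFT level corrected both geometries and energies. Energies are gas-phase electronic energy, measured from the complex of both partners. The step comes out with a 14.7 kcal/mol barrier. The blind guess of 16.0 kcal/mol for the barrier turned out 1.3 kcal/mol too high. Next comes a -22.4 kcal/mol reaction energy, between the two end minima. A single arrangement and conformer of the partners was followed, and a lower one may exist.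

Now the bonds themselves. GFN2-xTB provided both the charges and the Wiberg bond orders. The calculated saddle point has C8-C4 with a bond order of 0.26 at the saddle and C6-C7 with a bond order of 0.29. Between the alkene carbons it has C4-C7 with a bond order of 1.52. On C8 the ring bonds are N11-C8 with a bond order of 1.22 and C8-N1 with a bond order of 1.26. On C6 they are C6-N9 with a bond order of 1.22 and C6-N3 with a bond order of 1.26. The nitrogen pairs come with N9-N11 with a bond order of 1.55 and N1-N3 with a bond order of 1.51.

For scale, the optimised product has a C8-C4 separation of 1.56 Å at the end of the path and a C6-C7 distance of 1.55 Å in the path's last minimum. Turning to the saddle point, the aryl side of the structure has C8-C4 of length 2.20 Å at the transition state. The guess of 2.27 Å for C8-C4 was 0.07 Å too long. The methyl side has a C6-C7 length of 2.16 Å at the saddle. The guess of 2.22 Å for C6-C7 came out 0.06 Å too long.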